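The two reactions: `N#C[C:9]1=[C:6](Oc2ccccc2)[O:3][C:2](=[O:10])[C:5]1=[O:8]>>N#C[C:9]([C:6](Oc1ccccc1)=[O:3])=[C:5]=[O:8].[C-:2]#[O+:10]` and `CCC[C:6]1=[C:9](C#N)[C:5](=[O:8])[C:2](=[O:10])[O:3]1>>CCC[C:6]([C:9](C#N)=[C:5]=[O:8])=[O:3].[C-:2]#[O+:10]`.

The pair shown is made of two reactions of a single class: each time, from left to right as drawn, a loss of carbon monoxide from a furan-2,3-dione to an alpha-oxoketene.

One change between the two structures: the group on C6, a phenoxy group in the phenoxy member and a propyl group in the propyl member. The left-hand side of each reaction is one molecule with a five-membered ring. Going round that ring: O3, C2, C5, C9, C6, and back to O3, with O10 on C2 and O8 on C5. The right-hand side of each is two molecules, the alpha-oxoketene and carbon monoxide. O3-C2 breaks and C2-C5 breaks, so the ring is gone and C2 leaves with O10 as carbon monoxide. No two atoms are newly connected on the right-hand side; the new bonds there are new multiple bonds between atoms already joined. O3-C6 rises to a double bond. C5-C9 rises to a double bond, which makes C5 the ketene carbon, with double bonds to C9 and O8. C9-C6 drops to a single bond. C2-O10, a double bond on the left, is the triple bond of carbon monoxide on the right.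

The changed group sits directly on C6 on both sides, an atom whose bonds change and a neighbour of O3 and C9. On the left, C6 is a ring atom; on the right, it is the carbonyl carbon of an open chain, with O3 as its oxygen. The phenoxy group is attached to C6 through its own oxygen, which carries the phenyl ring. The propyl group is attached through a methylene carbon.

Neither the kind of energy nor the medium changes: each number is an electronic reaction energy in the gas phase; one definition serves both members: right-hand side less left-hand side, taken between the separate, relaxed molecules of the two sides; structures are not part of the comparison: reactants and products are those optimised at B3LYP-D3(BJ)/def2-SVP for both levels; two reaction energies within 1.0 kcal/mol of each other are too close to call; otherwise the more negative one is named as the lower.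

At B3LYP-D3(BJ)/def2-SVP the reaction energy of the phenoxy member is 13.5 kcal/mol and that of the propyl member 23.2 kcal/mol: a difference of 9.7 kcal/mol, and the phenoxy member lies lower.

For the reaction energy at ωB97M-V/def2-TZVP the calculation returns 6.3 kcal/mol for the phenoxy member and 15.4 kcal/mol for the propyl member; the phenoxy member's reaction energy is the lower of the two, by 9.1 kcal/mol.

Subtracting the phenoxy member's reaction energy from the propyl member's gives the energy of a formal exchange: the propyl member's reaction forwards, the phenoxy member's backwards.

From B3LYP-D3(BJ)/def2-SVP to ωB97M-V/def2-TZVP, -7.2 kcal/mol is the shift of the phenoxy member's reaction energy and -7.8 kcal/mol that of the propyl member's; that takes the difference from +9.7 kcal/mol to +9.1 kcal/mol: a change of 0.6 kcal/mol.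

In this class, where 391 pairs of 284 reactions are counted, the median shift of a reaction energy is 8.0 kcal/mol in size, the median change of a difference 0.5 kcal/mol; eight in ten differences change by 1.8 kcal/mol or less; for the 231 pairs that can be ranked at B3LYP-D3(BJ)/def2-SVP, the ranking at ωB97M-V/def2-TZVP is the same in 204, reversed in none and too close to call in 27; this pair was itself counted for the class.

For one more pair from the class, carry the difference at B3LYP-D3(BJ)/def2-SVP over unchanged; eight times out of ten the difference at ωB97M-V/def2-TZVP lies within 1.8 kcal/mol of that; in 204 of the 231 ranked pairs the lower member stays the same; a difference changes by 0.5 kcal/mol in the median, a reaction energy on its own shifts by 8.0 kcal/mol: at least twice as much; the 1.8 kcal/mol reflects how the differences scatter, not how accurate either level is.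

In this pair the difference changes by 0.6 kcal/mol, within the rule's 1.8 kcal/mol; and the phenoxy member keeps the lower reaction energy from B3LYP-D3(BJ)/def2-SVP to ωB97M-V/def2-TZVP.

How often such an estimate holds was counted on some computed cases of the class; for further cases it may hold less often.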